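`C[C@H:8]1[C:3](=[O:2])[CH2:9][CH:1]=[C:6]1c1ccoc1`

The bonds at issue, C8-C3 and C9-C3, stand in the reaction `C[C@H:8]1[C:3](=[O:2])[CH2:9][CH:1]=[C:6]1c1ccoc1>>C/[CH:8]=[C:6](/c1ccoc1)[CH:1]=[CH2:9].[C-:3]#[O+:2]`. As drawn, from left to right, this step is a cheletropic loss of carbon monoxide from a cyclic ketone to a diene. The reactant is a five-membered cyclic ketone with one double bond in the ring and two substituents on that ring, a methyl group and a furan ring. The product side holds two molecules: an open-chain diene bearing the methyl group and the furan ring, and carbon monoxide. In the ketone, C3 is the carbonyl carbon and O2 its oxygen. C8-C3 and C9-C3 break, and no new bond joins two atoms that were apart. C3-O2, drawn double in the ketone, is a triple bond in carbon monoxide, with a formal negative charge on C3 and a formal positive charge on O2. C8-C6 rises to a double bond, C1-C9 rises to a double bond, and C6-C1 drops to a single bond. The diene unit runs from C8 through C6 and C1 to C9. C8 is a stereocentre in the ketone, with the methyl group and one hydrogen on it. C6 bears the furan ring, C1 carries one hydrogen, and C9 is a methylene group in the ketone and a methylene end in the diene. Across C8-C6, the methyl group is drawn trans to the furan ring. Electronic energies in the gas phase are used throughout; the geometries come from B3LYP-D3(BJ)/def2-SVP and stay the same at both levels; reaction energies are differences between the separate, relaxed molecules of the two sides. This step's reaction energy reads 32.1 kcal/mol at B3LYP-D3(BJ)/def2-SVP and 26.9 kcal/mol at ωB97M-V/def2-TZVP: the reaction energy shifts by -5.2 kcal/mol. In this class, with 454 steps counted, the median shift is -4.6 kcal/mol and eight of ten fall between -6.5 kcal/mol and -3.4 kcal/mol; this step, one of those counted, lies inside that span. With a further step of this class in hand, the reaction energy at ωB97M-V/def2-TZVP is estimated as the one at B3LYP-D3(BJ)/def2-SVP less 4.6 kcal/mol, allowing 1.9 kcal/mol, as far as that span reaches from the median; the margin tells how well the one level can stand in for the other in this class, not how accurate either is. On this step: 32.1 kcal/mol less 4.6 kcal/mol gives 27.5 kcal/mol; the calculation at ωB97M-V/def2-TZVP has 26.9 kcal/mol; the two values lie 0.6 kcal/mol apart, inside the margin.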